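In the step `C[C:7]1=[CH:2][N:8](N)CO1>>C[C@:7]12OC[N@@+:8]1(N)[CH-:2]2`, a methyl group sits on C7 and an amino group on N8, while C2 carries one hydrogen. A class here gathers steps in which the same bonds change; in this step a carbon-nitrogen bond forms and a carbon-carbon double bond becomes a single bond; its fellow members are steps that start from one molecule, from a public data set, recomputed here. Of a structure only the changing bonds, and which of them have an atom in common, decide on membership; 10 non-hydrogen atoms is the largest member's size. The reactant `C[C:7]1=[CH:2][N:8](N)CO1` is a neutral five-membered ring made of C7, C2, N8, a methylene carbon and an oxygen atom. Its one double bond joins C7 to C2. Besides that bond, C7 has bonds to the methyl group and the ring oxygen, and the methylene carbon links this oxygen to N8. N8 has three bonds as drawn: to C2, to the methylene carbon and to the amino nitrogen. N8-C7 forms between two ring atoms that have C2 as a common neighbour, and C7-C2 drops to a single bond. The product `C[C@@:7]12[CH-:2][N@+:8]1(N)CO2` is bicyclic: the new bond is shared by a three-membered ring of C7, C2 and N8 and a four-membered ring of C7, the oxygen atom, the methylene carbon and N8. N8 now bears a formal positive charge, C2 bears a formal negative charge beside its hydrogen, and C7 bears only single bonds. On geometries from B3LYP-D3(BJ)/def2-SVP throughout: electronic energies in the gas phase, with barriers from the minimum at the reactant end of the path. -0.7 kcal/mol: by so much this step's barrier moves from M06-2X/def2-TZVP, 82.2 kcal/mol, to ωB97M-V/def2-TZVP, 81.5 kcal/mol. Eight of ten of the 96 steps of its class computed alike show a move between -2.0 kcal/mol and 0.0 kcal/mol, with a median of -1.2 kcal/mol: this step lies inside that span. What carries over to a next step computed alike is the barrier at M06-2X/def2-TZVP plus the class's median, with an allowance of 1.2 kcal/mol, as an estimate of the barrier at ωB97M-V/def2-TZVP: in the class itself that held for eight of ten or more of the steps. Taken as it is, this step's barrier at M06-2X/def2-TZVP misses the one at ωB97M-V/def2-TZVP by 0.7 kcal/mol; the class's median added gives a sum of 81.0 kcal/mol, 0.5 kcal/mol away: within the allowance. This step is itself among the 96 steps counted.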